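`Fc1ccccc1[C@@H:9]([CH3:6])[O:8][CH:4]=[O:2]>>Fc1ccccc1[CH:9]=[CH2:6].[O:8]=[CH:4][OH:2]`

`CC(C)C[C@H:9]([CH3:6])[O:8][CH:4]=[O:2]>>CC(C)C[CH:9]=[CH2:6].[O:8]=[CH:4][OH:2]`

Read from left to right, both reactions drawn here are of one class: each is an ester pyrolysis (syn elimination of an acid from a carboxylic or carbonic ester).

Same in the 2-fluorophenyl member and the isobutyl member: the reactant is a formate ester of a secondary alcohol. C9 carries a hydrogen, the methyl carbon C6 and the ester oxygen O8; O8 is joined to the formyl carbon C4, and C4 carries O2 as its carbonyl oxygen. H6 is one of the methyl hydrogens on C6. In both reactions H6-O2 forms, while H6-C6 and C9-O8 break. C6-C9 rises to a double bond, O8-C4 rises to a double bond and C4-O2 drops to a single bond. The reacting atoms H6, O2, C4, O8, C9 and C6 form a ring of six atoms at the transition state. The one change is the group on C9, an atom that loses its bond to O8. In the 2-fluorophenyl member that group is a benzene ring joined directly to C9, with fluorine on the ring carbon next to the point of attachment. In the isobutyl member it is a chain joined to C9 through a methylene carbon, whose neighbouring carbon bears two methyl groups. Products: formic acid in both, plus a terminal alkene spanning C6 and C9 that keeps the group on C9.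

Electronic energy and the gas phase hold for every barrier here; the zero of both barriers is the reactant at its lowest located minimum; which barrier is the lower is said only for gaps over 1.0 kcal/mol; no structure is optimised anew for either level: the geometries are those of B3LYP-D3(BJ)/def2-SVP.

The 2-fluorophenyl member's barrier stands at 43.5 kcal/mol and the isobutyl member's at 46.6 kcal/mol at B3LYP-D3(BJ)/def2-SVP; the gap is 3.1 kcal/mol, and the lower barrier is the 2-fluorophenyl member's.

At B3LYP-D3(BJ)/def2-TZVP one finds a barrier of 41.8 kcal/mol for the 2-fluorophenyl member and of 45.0 kcal/mol for the isobutyl member; the gap is 3.2 kcal/mol, and the lower barrier is the 2-fluorophenyl member's.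

Between B3LYP-D3(BJ)/def2-SVP and B3LYP-D3(BJ)/def2-TZVP the two barriers move by -1.7 kcal/mol (the 2-fluorophenyl member) and -1.6 kcal/mol (the isobutyl member); with its sign, as the isobutyl member's barrier less the 2-fluorophenyl member's, the gap reads +3.1 kcal/mol and then +3.2 kcal/mol: a move of 0.1 kcal/mol.

Taking the counted pairs of the class together, 157 pairs of 169 reactions, the same change of level moves a barrier by 1.2 kcal/mol in the median and a pair's gap by 0.5 kcal/mol, sizes without sign; eight of ten gaps move by 1.2 kcal/mol or less; counted over the 105 pairs whose gap is called at B3LYP-D3(BJ)/def2-SVP: the same order at B3LYP-D3(BJ)/def2-TZVP in 94, the other order in none, too close to call in 11; this pair is among those counted.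

For a further pair of this class, the gap at B3LYP-D3(BJ)/def2-TZVP is estimated as the gap at B3LYP-D3(BJ)/def2-SVP, plus or minus 1.2 kcal/mol in eight cases of ten; a barrier by itself moves by 1.2 kcal/mol in the median, at least twice as far as a gap (0.5 kcal/mol); what is counted is how the change of level carries through a pair, not the error of either level.

Here the gap moves by 0.1 kcal/mol and so lies within the 1.2 kcal/mol that eight of ten keep; the 2-fluorophenyl member has the lower barrier at B3LYP-D3(BJ)/def2-SVP and at B3LYP-D3(BJ)/def2-TZVP alike: the order holds.

How often such an estimate holds was counted on some computed cases of the class; for further cases it may hold less often.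

On the same geometries the more reliable ωB97M-V/def2-TZVP gives barriers of 49.6 kcal/mol for the 2-fluorophenyl member and 50.4 kcal/mol for the isobutyl member. By those values the two barriers are too close to rank.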